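In the reaction `c12c(cccc1)nc(-c1[nH]nc(N(C[CH:6]=[CH2:4])C(c3cccc(Cl)c3C)=O)[c:3]1)[nH]2>>c1ccc(c(c1C(=O)N1C[C@H:6]([c:3]2c([nH]nc12)-c1nc2ccccc2[nH]1)[CH2:4])C)Cl`, C3 is the ring carbon of a pyrazole that carries the unpaired electron and no hydrogen. One ring neighbour of C3 bears the amide nitrogen. The other ring neighbour bears a benzimidazole group, attached through the carbon between its two nitrogens. The amide nitrogen carries a benzoyl group with chloro and methyl substituents, and it also carries an allyl group. In that allyl group a methylene links the nitrogen to C6, which is double-bonded to the terminal methylene carbon C4. Read left to right, the step is a five-membered ring closure by an aryl radical on an allyl group. C6-C3 forms, and C4-C6 drops to a single bond. As drawn, C4 carries the unpaired electron in the product. The product contains a new five-membered ring, fused to the pyrazole and holding the amide nitrogen.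

How long is the new bond at the transition state, and how far has the alkene bond stretched there? For the alkene, the calculation yields C4-C6 of length 1.33 Å at the path's reactant end. The optimised saddle-point structure has C6-C3 of length 2.27 Å in the transition state and C4-C6 measuring 1.35 Å in the transition structure. The two bonds of the ring closure then appear in the product structure with a C6-C3 length of 1.50 Å at the path's product end and C4-C6 measuring 1.48 Å at the path's end.

How large is the barrier, and where does the step finish in energy? For these questions, gas-phase electronic energy is meant, measured from the starting minimum. A neural network potential named OrbMol v2 provided energies and structures. The climb to the saddle point comes out as a barrier of 2.3 kcal/mol. For the step as a whole, the computation shows a reaction energy of -34.7 kcal/mol from start to end of the path. The path was traced from one starting conformer. The potential approximates ωB97M-V in def2-TZVPD.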